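On the left of `C/[N:1]=[C:5](\C)[CH-:2][N+:8]#[C:3]c1ccccc1>>C[n:1]1[c:5](C)[cH:2][n:8][c:3]1-c1ccccc1` a methyl group sits on N1, a second methyl group on C5, one hydrogen on C2 and a phenyl ring on C3, while N8 carries no group at all. As drawn, from left to right, this step is a ring closure of a C-imidoyl nitrile ylide to an imidazole. The reactant is an open chain of five heavy atoms in the order N1, C5, C2, N8, C3. N1 is doubly bonded to C5, C5 singly bonded to C2, C2 singly bonded to N8, and N8 triply bonded to C3. The drawing puts a formal negative charge on C2 and a formal positive charge on N8, so the molecule is neutral overall. N1 and C3 are the two ends of the chain, and these are the atoms that must meet. The phenyl ring stands directly on C3, at one end of the new bond, and a methyl group stands directly on N1, at the other end. The methyl group on C5 stands one atom along from N1. The new bond C3-N1 forms and closes a five-membered ring. No bond breaks and no hydrogen moves. With the ring written in alternating single and double bonds, C5-N1 drops to a single bond, C2-C5 rises to a double bond, and C3-N8 drops from a triple to a double bond. The product is an imidazole with both formal charges gone, in which N1 is bonded to three atoms and C3 bears N1, N8 and the phenyl ring. The geometries come from B3LYP-D3(BJ)/def2-SVP; the barriers, electronic energies in the gas phase, count from the reactant at its lowest located minimum. From B3LYP-D3(BJ)/def2-SVP to B3LYP-D3(BJ)/def2-TZVP this step's barrier goes from 1.2 kcal/mol to 2.3 kcal/mol: by +1.1 kcal/mol. Of its class 42 steps are computed alike: for them that move has a median of +0.4 kcal/mol, and eight of ten lie between -0.1 kcal/mol and +0.7 kcal/mol: this step lies over the upper end of that span. The class's median move, +0.4 kcal/mol, is small: what counts on a next step of this class computed alike is the allowance: the barrier at B3LYP-D3(BJ)/def2-SVP with the median added came within 0.5 kcal/mol of the barrier at B3LYP-D3(BJ)/def2-TZVP in eight of ten or more of these steps. On this step itself 1.2 kcal/mol with the median added gives 1.6 kcal/mol, 0.7 kcal/mol from the 2.3 kcal/mol at B3LYP-D3(BJ)/def2-TZVP: outside that allowance; with nothing added the two barriers lie 1.1 kcal/mol apart; this step is one of the 42 steps counted.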